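The step as drawn is `[Cl:7][C:6][Cl:1].CC(C)(c1ccc(Br)cc1)[C:5]#[CH:3]>>CC(C)(c1ccc(Br)cc1)[C:5]1=[CH:3][C@:6]1([Cl:7])[Cl:1]`. The step drawn here, read from left to right, is an addition of a singlet carbene to an alkyne (a cyclopropene forms). Two bonds have to be made, C6-C3 and C6-C5, and both start from the one carbon C6. No bond has to be broken outright; what is gone on the product side is the triple bond between C3 and C5, which is drawn there as a double bond. The left side holds two molecules. The first, `[Cl:7][C:6][Cl:1]`, is dichlorocarbene: C6 carries Cl7 and Cl1 and has no third neighbour. The second, `[CH:3]#[C:5]C(C)(C)c1ccc(Br)cc1`, is a terminal alkyne. Its C3 bears one hydrogen. Its C5 bears a carbon with two methyl groups and a phenyl ring, and that ring has a bromine para to the point of attachment. The right side holds one molecule, `CC(C)([C:5]1=[CH:3][C:6]1([Cl:7])[Cl:1])c1ccc(Br)cc1`, a cyclopropene whose three ring atoms are C3, C5 and C6. C6 is now the saturated ring carbon, with four neighbours: C3, C5, Cl7 and Cl1. C3 and C5 are the two ring carbons of the double bond, the first with its hydrogen, the second with the dimethyl-substituted carbon that links the ring to the bromophenyl group. Two molecules on the left are thereby joined into one on the right, and the only ring that is new has three members.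
All energies are electronic energies in the gas phase; both levels are run on one set of geometries, from B3LYP-D3(BJ)/def2-SVP; a reaction energy is the difference between the separate, relaxed molecules of the two sides. For this step the calculation gives a reaction energy of -74.1 kcal/mol at B3LYP-D3(BJ)/def2-SVP and of -65.0 kcal/mol at B3LYP-D3(BJ)/def2-TZVP; the shift is +9.1 kcal/mol. Over 239 counted steps of this class, shifts run from +6.8 kcal/mol to +9.2 kcal/mol in eight cases of ten, with a median of +8.1 kcal/mol; this step is among those counted and lies inside that span. With a further step of this class in hand, the reaction energy at B3LYP-D3(BJ)/def2-TZVP is estimated as the one at B3LYP-D3(BJ)/def2-SVP plus 8.1 kcal/mol, give or take 1.3 kcal/mol, as far as that span reaches from the median; it is the shift's spread that the margin measures: how near either level comes to the true value is another matter. Worked on this step, -74.1 kcal/mol plus 8.1 kcal/mol makes -66.0 kcal/mol, where B3LYP-D3(BJ)/def2-TZVP gives -65.0 kcal/mol; the difference, 1.0 kcal/mol, is inside the margin.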